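Reading `[CH:4]#[N+:7][CH2-:9].CC(=O)N(C)C[C:8]#[CH:3]>>CC(=O)N(C)C[C:8]1=[CH:3][CH:4]=[N:7][CH2:9]1`, the bonds to make are C4-C3 and C9-C8, and the bond to cut back is the triple bond C3-C8, which ends up double. As drawn, from left to right, this step is a 1,3-dipolar cycloaddition of a nitrile ylide to an alkyne. The ylide, `[CH:4]#[N+:7][CH2-:9]`, is a chain of three atoms: C4 carries one hydrogen and a triple bond to N7, N7 carries the formal positive charge, and C9 is a methylene end with the formal negative charge. The alkyne, `CC(=O)N(C)C[C:8]#[CH:3]`, has a terminal carbon, C3, with one hydrogen. Its other alkyne carbon, C8, carries the side chain: a methylene group joined to an amide nitrogen, which also bears a methyl group and an acetyl group. The pairing as drawn puts the two carbons with one hydrogen each together, and the methylene end of the ylide on the carbon with the side chain. The product, `CC(=O)N(C)C[C:8]1=[CH:3][CH:4]=[N:7][CH2:9]1`, is a neutral ring of five atoms, with a carbon-carbon double bond in the ring, a double bond from C4 to N7, and C9 as a ring methylene. On geometries from B3LYP-D3(BJ)/def2-SVP throughout: electronic energies in the gas phase, with barriers from the separated molecules. The barrier of this step: 8.1 kcal/mol at M06-2X/def2-TZVP; 7.7 kcal/mol at ωB97M-V/def2-TZVP; the move, -0.4 kcal/mol. Its class, 143 steps computed alike, has a median of -0.4 kcal/mol for that change, with eight of ten from -0.7 kcal/mol to 0.0 kcal/mol: this step lies inside that span. The class's median move is small, -0.4 kcal/mol, so it is the allowance that counts; the barrier at ωB97M-V/def2-TZVP of a next step computed alike is estimated by its barrier at M06-2X/def2-TZVP with the class's median added, give or take 0.4 kcal/mol: of the steps counted, eight of ten or more bear that out. If nothing is added, this step's barrier at M06-2X/def2-TZVP is 0.4 kcal/mol off the one at ωB97M-V/def2-TZVP; adding the median gives 7.7 kcal/mol and leaves 0.0 kcal/mol: within the allowance. The 143 steps counted include this step.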